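`Cc1ccc([N:5]=[N+:4]=[N-:2])cc1.C/[CH:8]=[CH:3]\C=O`

How do I read this reaction from its structures and follow it along its path?

Take it slowly, because the drawing already tells you a good deal. Start with the bonds that have to be made: N5-C3 and N2-C8. The reaction as drawn is `Cc1ccc([N:5]=[N+:4]=[N-:2])cc1.C/[CH:8]=[CH:3]\C=O>>Cc1ccc([N:5]2[N:4]=[N:2][C@H:8](C)[C@@H:3]2C=O)cc1`. As drawn, from left to right, this step is a 1,3-dipolar cycloaddition of an azide to an alkene.

Now read the left side atom by atom. N5 is the azide nitrogen that carries the benzene ring with its methyl group, N4 is the central nitrogen with the formal plus charge, and N2 is the terminal nitrogen with the formal minus charge. In the alkene, C3 carries the aldehyde group, C8 carries a methyl group, and the two carbons share a double bond. On the right side, N5 is bonded to C3 and N2 is bonded to C8, so N5, N4, N2, C8 and C3 close a ring of five atoms. N5-N4 drops to a single bond, and C3-C8 drops to a single bond. The aldehyde group on C3, the methyl group on C8 and the benzene ring on N5 come through unchanged as drawn, and the product carries no formal charges.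

To follow this along the path, we need to fix our terms. By bond order is meant the Wiberg bond order in the IAO basis, by charge the IAO charge. What follows is electronic energy at B3LYP-D3(BJ)/def2-SVP in the gas phase, with each barrier counted from the complex of the two partners, wherever nothing else is named. The path has a single stage.

Keep your eye on the pairs N5 with C3 and N2 with C8. 2% of the way along the stretch of the path in which the bonds change, the electronic energy at B3LYP-D3(BJ)/def2-SVP in the gas phase lies 9.0 kcal/mol above the complex of the two partners; N5-C3 measures 2.57 Å (bond order 0.04), N2-C8 measures 2.54 Å (0.06).

Where does the transition state lie? The transition state is reached at 45% of the stretch of the path in which the bonds change.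

How high is it? The climb comes out as a barrier that comes to 19.6 kcal/mol above the complex of the two partners, in electronic energy at B3LYP-D3(BJ)/def2-SVP in the gas phase. Beside it stands a barrier that comes to 23.8 kcal/mol above the complex of the two partners, in electronic energy at ωB97M-V/def2-TZVP//B3LYP-D3(BJ)/def2-SVP in the gas phase.

How far have the two forming bonds come by then? The two forming bonds have made 38% of their change in bond order at the transition state, on average: by that measure (under 40% early, over 60% late) it is early; where it lies on the way, in per cent of the stretch, is another measure. In that transition state the reacting atoms form a ring of five atoms, and the shape is s-trans: the oxygen of the carbonyl group on C3 lies on the side of its bond to C3 away from the double bond C3-C8.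

Now look again at the pairs N5 with C3 and N2 with C8. 75% of the way along the stretch of the path in which the bonds change, the electronic energy at B3LYP-D3(BJ)/def2-SVP in the gas phase lies 8.9 kcal/mol above the complex of the two partners; N5-C3 measures 1.91 Å (bond order 0.62), N2-C8 measures 1.59 Å (0.86).

From the point at 75% of that stretch the energy has 26.0 kcal/mol yet to fall to the minimum at the product end of the path. The calculation gives a reaction energy of -17.1 kcal/mol between the minima at the two ends of the path, in electronic energy at B3LYP-D3(BJ)/def2-SVP in the gas phase.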